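Start with the groups on the two carbons of `COB(OC)[C@@H:9]1[O:7][O:5][O:6][C@H:2]1C`: C9 carries one hydrogen and a boron atom with two methoxy groups on it, and C2 carries one hydrogen and a methyl group. The step as drawn is `COB(OC)[C@@H:9]1[O:7][O:5][O:6][C@H:2]1C>>C[CH:2]=[O:6].COB(OC)/[CH:9]=[O+:7]\[O-:5]`. The step drawn here, read from left to right, is a cycloreversion of a primary ozonide to a carbonyl oxide and a carbonyl compound. The reactant is a five-membered ring of two carbons and three oxygens, with the oxygens in an unbroken chain O7, O5, O6 and the carbons C9 and C2 bonded to each other. Two ring bonds break: C9-C2 between the carbons, and O5-O6 between the central oxygen and the oxygen on C2. The ring opens into two molecules. One is acetaldehyde, `C[CH:2]=[O:6]`, in which O6-C2 rises to a double bond. The other is `COB(/[CH:9]=[O+:7]\[O-:5])OC`, in which C9-O7 rises to a double bond. In that molecule O7 bears a formal positive charge, and O5, now the end of the chain, bears a formal negative charge. A barrier is counted from the reactant at its lowest located minimum; the geometries are those optimised in the gas phase, and a solvent model enters by single-point energies on them; every barrier here is an electronic energy at B3LYP-D3(BJ)/def2-SVP. This step has a barrier of 15.2 kcal/mol in the gas phase and one of 12.6 kcal/mol in a conductor-like polarizable continuum model of acetonitrile, and the shift is -2.6 kcal/mol. In the class as counted, 32 steps, eight of ten shifts lie from -3.6 kcal/mol to -2.4 kcal/mol, around a median of -3.1 kcal/mol; this step, itself counted, lies within that span. With a further step of the class in view, take 3.1 kcal/mol off its barrier in the gas phase to estimate the one in the conductor-like model of acetonitrile; the margin that goes with the estimate is 0.7 kcal/mol, the span's greatest distance from the median; the margin is as wide as the shift scatters in the class and says nothing of a model's accuracy. This step's barrier by the rule is 15.2 kcal/mol less 3.1 kcal/mol, which is 12.1 kcal/mol, beside 12.6 kcal/mol computed in the conductor-like model of acetonitrile, and that leaves 0.5 kcal/mol, inside the margin; with nothing taken off the gap would be 2.6 kcal/mol.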